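`O=[N+:2]([O-])[C:1]1([C:6](=[O:7])[O-:5])CC(C(F)(F)F)(C(F)(F)F)C1`

The forecaster's first thought went to the nitro group that shares C1 with the carboxylate in `O=[N+:2]([O-])[C:1]1([C:6](=[O:7])[O-:5])CC(C(F)(F)F)(C(F)(F)F)C1>>[O:7]=[C:6]=[O:5].[O-][N+:2]([O-])=[C:1]1CC(C(F)(F)F)(C(F)(F)F)C1`. As drawn, from left to right, this step is a loss of carbon dioxide from a nitroacetate anion. The ring as drawn has four members, and the ring carbon across from the one bearing both groups carries two trifluoromethyl groups. The carboxylate carbon is C6, with O5 holding the negative charge and O7 the double bond. As drawn, C6-C1 breaks, and O5-C6 and C1-N2 each rise to a double bond. The nitrogen N2 then bears two negatively charged oxygens and a positive charge of its own.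

The forecaster reasoned that the nitro group would take up the electron pair left on C1, and it expected this to make the step much easier than for a plain carboxylate. It thought the two trifluoromethyl groups should pull on the growing negative charge through the ring and ease the step slightly. The forecaster expected the ring to push the barrier up, since C1 would have to flatten and carry a double bond pointing out of the ring. The forecaster reasoned from these effects to a figure for the barrier. The forecaster argued that charge would have to move from the carboxylate onto the nitro group. It pictured C6-C1 stretched beyond its normal length at the transition state. It judged that the transition state would be central.

Now to the calculation. The setting, unless another is named: electronic energy, ωB97M-V/def2-TZVP//B3LYP-D3(BJ)/ma-def2-SVP (with p functions on hydrogen), a conductor-like polarizable continuum model of water, with a barrier measured from the minimum at the reactant end of the path; the geometries were optimised in that medium too. The saddle point between the two ends has a single imaginary frequency of 346i cm-1. Along the path the bonds change in one stage.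

How high is the climb from the anion? The calculation gives a barrier of 16.3 kcal/mol in electronic energy above the minimum at the reactant end of the path at ωB97M-V/def2-TZVP//B3LYP-D3(BJ)/ma-def2-SVP (with p functions on hydrogen) in a conductor-like polarizable continuum model of water. The blind forecast of 24.0 kcal/mol for the barrier in electronic energy above the minimum at the reactant end of the path at ωB97M-V/def2-TZVP//B3LYP-D3(BJ)/ma-def2-SVP (with p functions on hydrogen) in a conductor-like polarizable continuum model of water turned out 7.7 kcal/mol too high. The far end of the path, with carbon dioxide split off, comes with a reaction energy of 10.4 kcal/mol in electronic energy between the minima at the two ends of the path at ωB97M-V/def2-TZVP//B3LYP-D3(BJ)/ma-def2-SVP (with p functions on hydrogen) in a conductor-like polarizable continuum model of water.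

Next comes the bond that breaks. The anion starts with C6-C1 measuring 1.60 Å at the reactant end of the path, and the optimised saddle point has C6-C1 measuring 2.29 Å at the transition state. The forecast of 2.15 Å for C6-C1 turned out 0.14 Å too short, which counts as a hit.

That leaves the question of how far the electrons have moved at the saddle point. By bond order is meant the Wiberg bond order in the IAO basis, by charge the IAO charge, at B3LYP-D3(BJ)/ma-def2-SVP (with p functions on hydrogen). At the ring end of the breaking bond, the calculation has C1 with a charge of 0.02 e at the reactant end of the path and C1 with a charge of -0.08 e at the transition state. At the carboxylate end, it has C6 with a charge of 0.51 e at the reactant end of the path and C6 with a charge of 0.63 e at the transition state. The two carbon-oxygen bonds of the departing group show a bond order of 1.81 for O5-C6 and a bond order of 1.81 for O7-C6. Toward the nitro group, the same structure has a bond order of 1.25 for C1-N2. For the breaking bond, the saddle point has a bond order of 0.21 for C6-C1, and C6-C1 has covered 75% of the way to its product bond order. The blind forecast that the transition state would be central does not hold: the saddle point is late.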